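I start with the bonds in `CC(C)O/[C:2]([CH:10]=[CH2:7])=[CH:3]/[CH:5]=[CH:4]\[CH3:9]>>CC(C)O[C:2](=[CH:10]/[CH3:7])/[CH:3]=[CH:5]\[CH:4]=[CH2:9]`. H9-C9 breaks. H9-C7 forms. So H9 leaves the methyl carbon C9 and ends up on the methylene end C7. Between those two atoms runs a chain: C9, C4, C5, C3, C2, C10, C7, seven carbon atoms in all. I walk along it. C9-C4 rises to a double bond. C4-C5 drops to a single bond. C5-C3 rises to a double bond. C3-C2 drops to a single bond. C2-C10 rises to a double bond. C10-C7 drops to a single bond. The isopropoxy group stays on C2.

The step drawn here, read from left to right, is a [1,7]-sigmatropic hydrogen shift.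

That settles the drawing. Now the open questions. How high is the barrier? What number does it become in each kind of energy? What do other levels give on the same geometries? Where does the step lead?

I need a convention for the energies. The level is ωB97M-V/def2-TZVP//B3LYP-D3(BJ)/def2-SVP in the gas phase and the energies are given in electronic energy, unless something else is named; a barrier is counted from the reactant at its lowest located minimum.

I take the electronic climb now: the calculation gives a barrier in electronic energy above the reactant at its lowest located minimum at ωB97M-V/def2-TZVP//B3LYP-D3(BJ)/def2-SVP in the gas phase that comes to 30.1 kcal/mol. I move one kind of energy along the ladder. With zero-point energy included, I have a barrier in electronic energy with zero-point energy above the reactant at its lowest located minimum at ωB97M-V/def2-TZVP//B3LYP-D3(BJ)/def2-SVP in the gas phase that comes to 27.5 kcal/mol. The next rung is a barrier in enthalpy above the reactant at its lowest located minimum at ωB97M-V/def2-TZVP//B3LYP-D3(BJ)/def2-SVP in the gas phase that comes to 26.4 kcal/mol.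

The free energy of activation is the difference in Gibbs free energy between the saddle point and the reactant, at a given temperature and standard state. For this step I find a barrier in free energy (harmonic, 1 atm) above the reactant at its lowest located minimum at ωB97M-V/def2-TZVP//B3LYP-D3(BJ)/def2-SVP in the gas phase that comes to 29.0 kcal/mol. Changing the treatment of the low modes brings a barrier in free energy (low modes after Grimme, 1 atm) above the reactant at its lowest located minimum at ωB97M-V/def2-TZVP//B3LYP-D3(BJ)/def2-SVP in the gas phase that comes to 28.8 kcal/mol. Changing the standard state brings a barrier in free energy (harmonic, 1 M) above the reactant at its lowest located minimum at ωB97M-V/def2-TZVP//B3LYP-D3(BJ)/def2-SVP in the gas phase that comes to 29.0 kcal/mol. With both changes in place I have a barrier in free energy (low modes after Grimme, 1 M) above the reactant at its lowest located minimum at ωB97M-V/def2-TZVP//B3LYP-D3(BJ)/def2-SVP in the gas phase that comes to 28.8 kcal/mol.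

Next I keep the structures and change the method. On the geometries optimised at B3LYP-D3(BJ)/def2-SVP, the saddle point's and those of the minima on both sides, the barrier in electronic energy above the reactant at its lowest located minimum in the gas phase comes to 24.5 kcal/mol at B3LYP-D3(BJ)/def2-SVP, 27.3 kcal/mol at B3LYP/6-31G(d), 23.1 kcal/mol at PBE0-D3(BJ)/def2-SVP, 28.1 kcal/mol at ωB97X-D/def2-TZVP and 30.1 kcal/mol at ωB97M-V/def2-TZVP. I set each one against the geometry's own level, one at a time. Going from B3LYP-D3(BJ)/def2-SVP to B3LYP/6-31G(d)//B3LYP-D3(BJ)/def2-SVP, in electronic energy in the gas phase, raises the barrier, counted from the reactant at its lowest located minimum, by 2.8 kcal/mol. Going from B3LYP-D3(BJ)/def2-SVP to PBE0-D3(BJ)/def2-SVP//B3LYP-D3(BJ)/def2-SVP, in electronic energy in the gas phase, lowers the barrier, counted from the reactant at its lowest located minimum, by 1.4 kcal/mol. Going from B3LYP-D3(BJ)/def2-SVP to ωB97X-D/def2-TZVP//B3LYP-D3(BJ)/def2-SVP, in electronic energy in the gas phase, raises the barrier, counted from the reactant at its lowest located minimum, by 3.6 kcal/mol.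

That leaves the end of the path. The step has a reaction energy in electronic energy between the minima at the two ends of the path at B3LYP-D3(BJ)/def2-SVP in the gas phase that comes to 0.5 kcal/mol. It also has a reaction energy in electronic energy between the minima at the two ends of the path at ωB97M-V/def2-TZVP//B3LYP-D3(BJ)/def2-SVP in the gas phase that comes to 0.6 kcal/mol.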